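Nitrone plus alkyne, written out for later. Start with the partners as drawn, `c1ccc([N+:7](=[CH2:3])[O-:4])cc1` and `CC[C:2]#[C:5]C`. In the first, C3 is a methylene end double-bonded to N7, which also carries the phenyl group and O4. N7 has the formal positive charge and O4 the formal negative one. C3 and O4 are the two ends that can take up new bonds, with N7 between them. In the second, C2 and C5 are the two carbons of the triple bond: C2 bears the ethyl group, C5 the methyl group. The alkyne has no hydrogen on either of these two carbons.

The fork is a question of orientation. Each path makes one carbon-carbon bond and one carbon-oxygen bond, and what differs is which alkyne carbon goes where. Path 1 is `c1ccc([N+:7](=[CH2:3])[O-:4])cc1.CC[C:2]#[C:5]C>>CC[C:2]1=[C:5](C)[CH2:3][N:7](c2ccccc2)[O:4]1`. Here C3-C5 forms and O4-C2 forms, which puts the ethyl-bearing C2 on the oxygen and the methyl-bearing C5 on the methylene carbon, giving `CCC1=C(C)CN(c2ccccc2)O1`. Path 2 is `c1ccc([N+:7](=[CH2:3])[O-:4])cc1.CC[C:2]#[C:5]C>>CC[C:2]1=[C:5](C)[O:4][N:7](c2ccccc2)[CH2:3]1`. Here C3-C2 forms and O4-C5 forms, which swaps them: the ethyl-bearing C2 sits on the methylene carbon, the methyl-bearing C5 on the oxygen, and the product is `CC[C:2]1=[C:5](C)[O:4][N:7](c2ccccc2)[CH2:3]1`. Each product has a five-membered ring holding O4, N7, C3, C2 and C5, with a double bond between C2 and C5. In both, C3-N7 drops to a single bond.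

From the structures alone, one would expect the choice to come down to the two alkyl groups. The forecaster reasoned that methyl and ethyl were electronically almost indistinguishable. It reasoned that the phenyl group on N7 would affect both ends of the dipole about equally. The forecaster thought that the oxygen end would be slimmer than the carbon end. It argued that the ethyl group could rotate its extra carbon away. The forecaster expected that the two barriers would come out about the same.

The setting, unless another is named: electronic energy, ωB97M-V/def2-TZVP//B3LYP-D3(BJ)/def2-SVP, the gas phase, with a barrier measured from the separated molecules. Concerning the barriers, the blind forecast that the two barriers would come out about the same holds: the barrier in electronic energy above the separated molecules at ωB97M-V/def2-TZVP//B3LYP-D3(BJ)/def2-SVP in the gas phase on path 1, 12.0 kcal/mol, and that on path 2, 11.6 kcal/mol, are about the same.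

Next, the saddle points, one path at a time. Both have the reacting atoms in a ring of five atoms. Path 1 shows C3-C5 at 2.19 Å and O4-C2 at 2.22 Å at the transition state of path 1. Path 2 has C3-C2 at 2.18 Å and O4-C5 at 2.24 Å at the transition state of path 2. Note how the labels swap partners: in path 1 the carbon-carbon contact runs to C5, in path 2 to C2, and the oxygen contact runs the other way round. One definition for later reading: by bond order is meant the Wiberg bond order in the IAO basis, at B3LYP-D3(BJ)/def2-SVP. The transition state is early in both paths. Side by side, the two paths are about the same in the mean share of their change in bond order that the two forming bonds have made and the synchronicity, all at the transition state.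

Back to the energy gap. The barrier in electronic energy above the separated molecules at ωB97M-V/def2-TZVP//B3LYP-D3(BJ)/def2-SVP in the gas phase of path 2 and that of path 1 lie 0.4 kcal/mol apart, which counts as about the same. For the verdict between the paths, path 2 and path 1 lie too close to name a winner.

Now the product side of each path. The reaction energy in electronic energy between the separate, relaxed molecules of the two sides at ωB97M-V/def2-TZVP//B3LYP-D3(BJ)/def2-SVP in the gas phase on path 1, -52.9 kcal/mol, and that on path 2, -52.8 kcal/mol, are about the same.

Last come the two barriers at the level used for the geometries. The barrier in electronic energy above the separated molecules at B3LYP-D3(BJ)/def2-SVP in the gas phase on path 1, 6.9 kcal/mol, and that on path 2, 6.5 kcal/mol, are about the same.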